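Look at the ring in `C1CC1[C@@H:4]1[CH:3]=[CH:8][CH2:6][N:2]=[N:5]1` and ask what sits on each of its atoms. Going round, you meet C4, C3, C8, C6, N2 and N5, and N5 closes back onto C4, which makes six ring atoms. What does C4 carry? It bears one hydrogen and the cyclopropyl group, and it is a stereocentre as drawn. And C6? It is a plain methylene with two hydrogens and no substituent. Each of these two carbons is bonded to a nitrogen on one side and to a ring alkene carbon on the other: C4 to N5 and C3, C6 to N2 and C8. C3 and C8 each carry one hydrogen and share the ring's carbon-carbon double bond. N2 and N5 share the nitrogen-nitrogen double bond and carry nothing else.

Now put the two sides next to each other: `C1CC1[C@@H:4]1[CH:3]=[CH:8][CH2:6][N:2]=[N:5]1>>C1CC1/[CH:4]=[CH:3]/[CH:8]=[CH2:6].[N:5]#[N:2]`. One molecule goes in and two come out. What must break? C4-N5 breaks and C6-N2 breaks, and these two are the only bonds that break. No bond forms between atoms that were apart. N2-N5 rises to a triple bond, and the two nitrogens leave as dinitrogen. What becomes of the four carbons left behind? C4-C3 rises to a double bond, C8-C6 rises to a double bond, and C3-C8 drops to a single bond. The open chain is a diene with a methylene end at C6 and the cyclopropyl group on C4. C4 is a stereocentre no longer, and the new double bond at C4 is drawn trans. And the cyclopropyl group? Its three carbons carry no labels, and its ring stands in the product exactly as in the reactant.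

Each number in a solvent rests on single points at the gas-phase geometries, in electronic energy at B3LYP-D3(BJ)/def2-SVP, and is set against the gas phase; the barrier is counted from the minimum at the reactant end of the path; up to 0.5 kcal/mol counts as about the same. For the loss of dinitrogen from `[CH:8]1=[CH:3][C@@H:4](C2CC2)[N:5]=[N:2][CH2:6]1`, the calculation gives a barrier of 7.7 kcal/mol in the gas phase. Acetonitrile raises the barrier by 1.7 kcal/mol in the conductor-like model and raises it by 2.1 kcal/mol in SMD. Toluene raises the barrier by 0.9 kcal/mol in the conductor-like model and raises it by 1.0 kcal/mol in SMD. Acetonitrile leaves the barrier 0.8 kcal/mol above where toluene leaves it, both in the conductor-like model. The charges are IAO charges. The labelled atoms are the ring atoms C3, C4, C6, C8, N2 and N5 as drawn: C4-N5 and C6-N2 break, C4-C3 and C8-C6 rise to double bonds, C3-C8 drops to a single bond, and N2-N5 rises to a triple bond. At the transition state the labelled atoms bear about as much charge, signs aside, as at the reactant end of the path. Take 100 steps computed alike whose labelled atoms bear about as much charge, signs aside, at the transition state: acetonitrile in the conductor-like model lowers the barrier in 55 of them, leaves it about the same in 33 and raises it in 12; this step is among the 12 with the higher barrier; in SMD acetonitrile raises this step's barrier.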